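Which bonds change between the labelled atoms in `C1COC([C@H:4]([CH:8]=[CH2:1])[O:2][C:6]#[N:3])O1>>C1COC(/[CH:4]=[CH:8]/[CH2:1][N:3]=[C:6]=[O:2])O1`, and what barrier does the calculation give for this step?

In the reactant `[CH2:1]=[CH:8][C@H:4]([O:2][C:6]#[N:3])C1OCCO1`, C4 carries one hydrogen, the oxygen O2, the vinyl group made of C8 and C1, and the acetal carbon of a five-membered ring. That ring holds two oxygens and three carbons, and both oxygens stand on the acetal carbon. None of its atoms bears a label, and none of its bonds changes. The step drawn here, read from left to right, is a [3,3]-sigmatropic rearrangement of an allylic cyanate or thiocyanate to an isocyanate or isothiocyanate.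

O2 links C4 to C6, and C6 bears N3 by a triple bond. O2, C6 and N3 make up the cyanate group. C8 carries one hydrogen and is joined by a double bond to C1, a methylene end. C1 and N3 share no bond in the reactant, and they are the two ends of the chain N3, C6, O2, C4, C8, C1. One bond forms and one breaks: N3-C1 forms, and O2-C4 breaks. Four further bonds change order. C6-O2 rises to a double bond. N3-C6 drops from a triple to a double bond. C4-C8 rises to a double bond. C8-C1 drops to a single bond. At the saddle point the reacting atoms form a ring of six atoms: C4, O2, C6, N3, C1 and C8.

The product `[O:2]=[C:6]=[N:3][CH2:1]/[CH:8]=[CH:4]/C1OCCO1` has N3 on the methylene C1, and N3, C6 and the terminal oxygen O2 form the isocyanate group. The new double bond between C4 and C8 is drawn trans, with the acetal ring on C4 and the methylene on C8. The stereocentre drawn at C4 in the reactant is gone.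

Barriers from the reactant at its lowest located minimum, in electronic energy, in the gas phase, on geometries optimised at B3LYP-D3(BJ)/def2-SVP. At M06-2X/def2-TZVP this step's barrier is 20.5 kcal/mol, at ωB97M-V/def2-TZVP 18.0 kcal/mol: a move by -2.5 kcal/mol. In its class, 165 steps computed alike, the same change comes to -2.2 kcal/mol in the median and to between -2.8 kcal/mol and -1.1 kcal/mol in eight of ten: this step lies inside that span. The barrier at M06-2X/def2-TZVP with the class's median added came within 1.1 kcal/mol of the barrier at ωB97M-V/def2-TZVP in eight of ten or more of these steps: allow for as much on a next step of the class. For this step too the sum came within the allowance: 18.3 kcal/mol, 0.3 kcal/mol from its barrier at ωB97M-V/def2-TZVP; taken as it is, the barrier at M06-2X/def2-TZVP misses that at ωB97M-V/def2-TZVP by 2.5 kcal/mol; this step is itself among the 165 steps counted.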